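Notes to self on this one. The forecaster could see the drawn structures and which bonds change, and it could see no computed number at all.

The step as drawn: `CCC(=O)c1cccc(-[n:4]2[n:6][c:1](C)[o:5][c:9]2=O)c1>>CCC(=O)c1cccc([N-:4][N+:6]#[C:1]C)c1.O=[C:9]=[O:5]`.

The step drawn here, read from left to right, is a loss of carbon dioxide from a 1,3,4-oxadiazol-2(3H)-one to a nitrile imine.

On the left sits a five-membered ring of N4, N6, C1, O5 and C9. N4 carries the aryl ring, which also holds a ketone group. C1 carries the methyl group, and C9 carries the ring carbonyl oxygen. Two bonds break, C1-O5 and N4-C9. On the right, C9 and O5 make up the carbon dioxide, and N4, N6 and C1 stay on the aryl ring as an open chain.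

The forecaster reasoned that the ring would be fairly stable. It judged that the nitrile imine would be a high-energy species. The aryl group and the methyl group should stabilise that fragment only modestly. The forecaster argued that the carbonyl at C9 would already carry much of the carbon dioxide character. From this the forecaster inferred a barrier governed by the cost of the dipole. The forecaster pictured N4-C9 as an amide-like bond. Stretching it should let N4 develop anionic character. C1-O5 should get only weak help from the methyl group. It expected both bonds to be clearly stretched and neither to be near separation, with N4-C9 the longer of the two. The forecaster concluded that the transition state would be central.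

Now the calculation, geometry first. For the ring carbon-oxygen bond that breaks, the path has a C1-O5 distance of 1.36 Å at the reactant end of the path and a C1-O5 distance of 2.30 Å at the transition state.

The forecast of 1.90 Å for C1-O5 came out 0.40 Å too short.

For the bond from N4 to the carbonyl carbon, the path has an N4-C9 distance of 1.38 Å at the reactant end of the path and an N4-C9 distance of 1.75 Å at the transition state.

The forecast of 2.10 Å for N4-C9 came out 0.35 Å too long.

Next, the electrons. By bond order is meant the Wiberg bond order in the IAO basis, by charge the IAO charge, at B3LYP-D3(BJ)/def2-SVP. Take the atoms that end up in carbon dioxide. The path has O5 with a charge of -0.30 e at the reactant end of the path and O5 with a charge of -0.49 e at the transition state. Beside these stand C9 with a charge of 0.54 e at the reactant end of the path and C9 with a charge of 0.59 e at the transition state.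

How far have the two breaking bonds come? The bond order of C1-O5 at the transition state, 0.15, is smaller than that of N4-C9, 0.54. The same structure carries a bond order of 2.24 for C1-N6 at the transition state, a bond order of 1.60 for C9-O5 and a bond order of 1.23 for N6-N4. C1-O5 stands at 86% of its change in bond order, and N4-C9 stands at 53% of its change in bond order. On average the two breaking bonds stand at 70% of their change in bond order. The blind forecast that the transition state would be central does not hold: the saddle point is late.

On to energy. Unless something else is named, an energy here is an electronic energy at PBE0-D3(BJ)/def2-TZVP on geometries from B3LYP-D3(BJ)/def2-SVP in the gas phase, and a barrier is counted from the reactant at its lowest located minimum. Across the whole step the calculation has a 46.4 kcal/mol reaction energy in electronic energy between the separate, relaxed molecules of the two sides at PBE0-D3(BJ)/def2-TZVP//B3LYP-D3(BJ)/def2-SVP in the gas phase.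

Then the barrier, with a side check on the medium to begin. Going from the gas phase to the SMD (solvation model based on density) continuum model of acetonitrile at B3LYP-D3(BJ)/def2-SVP, in electronic energy, lowers the barrier, counted from the reactant at its lowest located minimum, by 3.8 kcal/mol. Going from the gas phase to the SMD (solvation model based on density) continuum model of toluene at B3LYP-D3(BJ)/def2-SVP, in electronic energy, lowers the barrier, counted from the reactant at its lowest located minimum, by 2.0 kcal/mol.

Now the method check on the climb itself. Keeping the structures of the saddle point and of the minima on both sides as B3LYP-D3(BJ)/def2-SVP gave them, the barrier in electronic energy above the reactant at its lowest located minimum in the gas phase is 53.6 kcal/mol at B3LYP-D3(BJ)/def2-SVP, 61.7 kcal/mol at M06-2X/6-31G(d), 58.4 kcal/mol at M06-2X/def2-TZVP, 59.1 kcal/mol at ωB97M-V/def2-TZVP and 58.3 kcal/mol at PBE0-D3(BJ)/def2-TZVP.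

The blind forecast of 38.0 kcal/mol for the barrier in electronic energy above the reactant at its lowest located minimum at PBE0-D3(BJ)/def2-TZVP//B3LYP-D3(BJ)/def2-SVP in the gas phase came out 20.3 kcal/mol too low.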